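Trifluoromethyl member: `COB(OC)[C:2]1=[CH:3][C@H:4]2[O:10][C:9](=O)[C@:6]1(C(F)(F)F)[CH:7]=[CH:8]2>>O=[C:9]=[O:10].COB(OC)[c:2]1[c:6](C(F)(F)F)[cH:7][cH:8][cH:4][cH:3]1`

Chloro member: `COB(OC)[C:2]1=[CH:3][C@H:4]2[O:10][C:9](=O)[C@:6]1(Cl)[CH:7]=[CH:8]2>>O=[C:9]=[O:10].COB(OC)[c:2]1[c:6](Cl)[cH:7][cH:8][cH:4][cH:3]1`

The two reactions drawn here belong to one class: read from left to right, each is a retro-Diels-Alder loss of carbon dioxide from the bicyclic adduct of a 2-pyrone and an alkyne.

What stays the same in both: the skeleton, the atom labels and the bonds that break. Each reactant is a bicycle with C4 and C6 as bridgeheads. Three bridges of two atoms each join them: C3 and C2, with C2-C3 drawn double; C8 and C7, with C7-C8 drawn double; and O10 and C9, the lactone bridge, where C9 also carries a carbonyl oxygen. C2 bears a dimethoxyboryl group, and C4 bears a hydrogen.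

As drawn, two bonds break, C6-C9 and C4-O10, and no new sigma bond forms between separate atoms. The whole bridge of C9 and O10 leaves with its carbonyl oxygen. O10-C9 rises to a double bond. C6-C2, C6-C7, C4-C3 and C8-C4 gain double-bond character.

The one group that is changed sits on C6: a trifluoromethyl group in the trifluoromethyl member, a chloro group in the chloro member. C6 is a bridgehead and an atom that loses a bond, C6-C9, with the changed group attached directly to it. The boron-bearing C2 is its neighbour.

The products are carbon dioxide, holding C9 and O10, and a benzene ring made of C2, C3, C4, C8, C7 and C6. On that ring the dimethoxyboryl group stays on C2 and the changed group stays on C6.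

The barriers are given in electronic energy, all of them at B3LYP-D3(BJ)/def2-SVP; which barrier is the lower is said only for gaps over 1.0 kcal/mol; each structure is the one optimised in the gas phase, with the solvent model added by a single-point calculation; the two barriers have the same kind of zero: the reactant at its lowest located minimum.

For the trifluoromethyl member the barrier in the gas phase is 13.7 kcal/mol, for the chloro member it is 15.5 kcal/mol, a gap of 1.8 kcal/mol with the trifluoromethyl member as the lower.

In a conductor-like polarizable continuum model of toluene the barrier is 13.3 kcal/mol for the trifluoromethyl member and 14.8 kcal/mol for the chloro member; the trifluoromethyl member's is the lower by 1.5 kcal/mol.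

With the change of medium the trifluoromethyl member's barrier moves by -0.4 kcal/mol and the chloro member's by -0.7 kcal/mol; taken as the chloro member's barrier less the trifluoromethyl member's, the gap is +1.8 kcal/mol in the gas phase and +1.5 kcal/mol in the conductor-like model of toluene, a move of 0.3 kcal/mol.

Taking the counted pairs of the class together, 329 pairs of 247 reactions, a gap moves by 0.2 kcal/mol in the median where a barrier moves by 0.5 kcal/mol (sizes alone), and by 0.4 kcal/mol or less in eight pairs of ten; of the 129 pairs whose gap is called in the gas phase, the order in the conductor-like model of toluene is the same in 115, the reverse in none and too close to call in 14; the class's count takes in this pair too.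

Where a further pair of the class comes in, what the gap is in the gas phase serves as the estimate in the conductor-like model of toluene, and eight of ten stay within 0.4 kcal/mol of that; a barrier by itself moves by 0.5 kcal/mol in the median, at least twice as far as a gap (0.2 kcal/mol); how true the continuum model is lies outside these numbers.

This pair's own move of the gap, 0.3 kcal/mol, lies within the 0.4 kcal/mol that covers eight cases of ten; and the order stands: the lower barrier is the trifluoromethyl member's in the gas phase and in the conductor-like model of toluene.

How often such an estimate holds was counted on some computed cases of the class; for further cases it may hold less often.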